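`C[C:3](=[CH2:8])[C:7](F)=[CH2:6].FC(F)[CH:9]=[O:4]`

How high does the barrier stand for two partners that differ in one group on C9, difluoromethyl in one and propyl in the other?

We put both reactions on the board. The difluoromethyl member is `C[C:3](=[CH2:8])[C:7](F)=[CH2:6].FC(F)[CH:9]=[O:4]>>C[C:3]1=[C:7](F)[CH2:6][C@@H:9](C(F)F)[O:4][CH2:8]1`, and the propyl member is `C[C:3](=[CH2:8])[C:7](F)=[CH2:6].CCC[CH:9]=[O:4]>>CCC[C@@H:9]1[CH2:6][C:7](F)=[C:3](C)[CH2:8][O:4]1`. The diene `[CH2:8]=[C:3](C)[C:7](=[CH2:6])F` is common to both; its partner is `[O:4]=[CH:9]C(F)F` in one member and `CCC[CH:9]=[O:4]` in the other. Reading the labels, C6 of the diene joins C9 of the carbonyl group and C8 joins O4: two new bonds that close a ring of six atoms. C9-O4 drops to a single bond, C6-C7 and C3-C8 drop to single bonds, and C7-C3 rises to a double bond.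

The varied group stands directly on C9, an atom that gains a bond in this step. C9 also carries O4, the atom that takes the other new bond. That leaves us several questions. What does the group do to the barrier? Does it touch C6-C9 alone, or C8-O4 as well? What charge sits on C9 in each member? How evenly do the bonds change, and where does each step end?

Energies come next, and unless something else is named, an energy here is an electronic energy at ωB97M-V/def2-TZVP on geometries from B3LYP-D3(BJ)/def2-SVP in the gas phase and a barrier is counted from the separated molecules. Across the pair, from the difluoromethyl member to the propyl member the barrier in electronic energy above the separated molecules at ωB97M-V/def2-TZVP//B3LYP-D3(BJ)/def2-SVP in the gas phase goes up by 8.5 kcal/mol, from 18.8 kcal/mol to 27.3 kcal/mol.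

Now each transition state. The one of the difluoromethyl member is exo, reckoned by its difluoromethyl group; the one of the propyl member is exo, reckoned by its propyl group. To describe the atoms there we need a convention: the bond orders are of Wiberg's kind, in the IAO basis and the charges are IAO charges, at B3LYP-D3(BJ)/def2-SVP.

We begin on C9, the carbon that carries the group. What charge does it hold? The charge on C9 at the transition state of the propyl member, 0.17 e, is more positive than that at the transition state of the difluoromethyl member, 0.12 e.

Next come the two new bonds, C6-C9 and C8-O4. Which has come further in the difluoromethyl member? C6-C9 is further along than C8-O4 at the transition state of the difluoromethyl member. How evenly do the bonds change in each member? The synchronicity at the transition state of the propyl member, 0.84, is larger than that at the transition state of the difluoromethyl member, 0.78. Looking across the remaining atoms and bonds, the two members are about the same in the mean share of their change in bond order that the two forming bonds have made, the charge on C6, the charge on C8 and the charge on O4, all at the transition state.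

Where does each step end? The reaction energy in electronic energy between the separate, relaxed molecules of the two sides at ωB97M-V/def2-TZVP//B3LYP-D3(BJ)/def2-SVP in the gas phase for the propyl member, -27.7 kcal/mol, is higher than that for the difluoromethyl member, -34.1 kcal/mol.

For a last look, we go back to the two barriers on the geometries' own level, where the barrier in electronic energy above the separated molecules at B3LYP-D3(BJ)/def2-SVP in the gas phase for the difluoromethyl member, 11.9 kcal/mol, is lower than that for the propyl member, 22.2 kcal/mol.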